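Which molecules stand on each side of the step `N#Cc1cccc([C:8]2([C:1](=O)[N:3]=[N+:2]=[N-:9])CCC2)c1>>N#Cc1cccc([C:8]2([N:3]=[C:1]=O)CCC2)c1.[N:2]#[N:9]`, and which bonds between its labelled atoms are new or gone?

C8 is a carbon of a cyclobutane ring, and beyond its two ring neighbours it bears the carbonyl carbon C1 and a phenyl ring with a cyano group meta to C8. C1 carries a doubly bonded oxygen and N3. N3 begins the azide chain of N3, N2 and N9, drawn with double bonds N3-N2 and N2-N9, a formal positive charge on N2 and a formal negative charge on N9. The step drawn here, read from left to right, is a Curtius rearrangement.

The left side is one molecule, the acyl azide `N#Cc1cccc([C:8]2([C:1](=O)[N:3]=[N+:2]=[N-:9])CCC2)c1`. The right side holds two molecules, the isocyanate `N#Cc1cccc([C:8]2([N:3]=[C:1]=O)CCC2)c1` and dinitrogen `[N:2]#[N:9]`. One bond is new on the product side: C8-N3 forms, joining the ring carbon directly to nitrogen. Two bonds are gone: C8-C1 breaks, and N3-N2 breaks. C8 passes from C1 to N3, and it now has a nitrogen among its four neighbours, where on the left all four were carbons. N3 has C8 and C1 as its partners on the right, where it had C1 and N2 on the left. C1-N3, single on the left, rises to a double bond, and C1 stands between N3 and its oxygen as the central carbon of the isocyanate group. N2-N9, drawn double on the left, is the triple bond of dinitrogen on the right, and that molecule carries no formal charges.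

Each reaction energy is taken between the separate, relaxed molecules of the two sides; the two levels differ in how the energy is computed, not in the structures: the geometries are those of B3LYP-D3(BJ)/def2-SVP; the comparison is of electronic energies in the gas phase. From B3LYP/def2-SVP to B3LYP-D3(BJ)/def2-SVP this step's reaction energy goes from -46.8 kcal/mol to -43.3 kcal/mol: a shift of +3.5 kcal/mol. Among the 224 steps counted for this class, the median shift is +3.2 kcal/mol and eight of ten fall between +2.4 kcal/mol and +3.8 kcal/mol; this step, one of those counted, lies inside that span. For a further step of this class, add 3.2 kcal/mol to its reaction energy at B3LYP/def2-SVP to estimate the one at B3LYP-D3(BJ)/def2-SVP, give or take 0.8 kcal/mol (how far that span reaches from its median); such a margin covers the move from one level to the other and says nothing of the error left at the second. On this step: -46.8 kcal/mol plus 3.2 kcal/mol gives -43.6 kcal/mol, against -43.3 kcal/mol at B3LYP-D3(BJ)/def2-SVP; the two values lie 0.3 kcal/mol apart, inside the margin. This step's reaction energy is better taken from ωB97M-V/def2-TZVP, which on the same geometries gives -52.6 kcal/mol.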